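`CC/[CH:9]=[N+:2](/C)[CH2-:3].C[C:7]#[C:4]Br`

I start with the bonds. C9-C4 forms. C3-C7 forms. Nothing is marked as breaking. That is the whole list of new connections, and I keep it in front of me.

Now the partners. One is `CC/[CH:9]=[N+:2](/C)[CH2-:3]`. It carries a formal positive charge on N2 and a formal negative charge on C3. C9 is double-bonded to N2 as drawn and holds an ethyl group. N2 also holds a methyl group. The other partner is `C[C:7]#[C:4]Br`. Its triple bond runs from C7 to C4. C7 bears a methyl group, C4 bears the bromine.

I connect them in my head. C9 goes to the bromine-bearing carbon. C3 goes to the methyl-bearing carbon. The result is `CC[C@H:9]1[N:2](C)[CH2:3][C:7](C)=[C:4]1Br`. I walk round the new ring: C9, N2, C3, C7, C4, and back to C9. Five atoms. The formal charges are gone. C9-N2 drops to a single bond. C4-C7 drops to a double bond. C9 is now a stereocentre.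

What is open? How high is the climb? Where on the path does the transition state lie? How far along are the two new bonds there? Is there one stage or are there several?

I need conventions in place, then numbers. For the energies, the level is B3LYP-D3(BJ)/def2-SVP in the gas phase and the energies are given in electronic energy, unless something else is named; a barrier is counted from the complex of the two partners. For the bonds, the bond orders are of Wiberg's kind, in the IAO basis.

I go to the top of the path. In the calculation, the transition state lies at 22% of the stretch of the path in which the bonds change. On its character, judged by how far the bond changes have come, the transition state is early.

I want the two carbon-carbon gaps close to that place. The computed path says that at 25% of the stretch of the path in which the bonds change the electronic energy at B3LYP-D3(BJ)/def2-SVP in the gas phase is 4.5 kcal/mol above the complex of the two partners, with C9-C4 at 2.49 Å (bond order 0.19), C3-C7 at 2.67 Å (0.17).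

Next question: the two new bonds against each other at the saddle point. Here C9-C4 and C3-C7 are about equally far along at the transition state.

Now the height itself. From the complex, the climb is a barrier in electronic energy above the complex of the two partners at B3LYP-D3(BJ)/def2-SVP in the gas phase that comes to 4.6 kcal/mol. A second energy on the same geometry yields a barrier in electronic energy above the complex of the two partners at ωB97M-V/def2-TZVP//B3LYP-D3(BJ)/def2-SVP in the gas phase that comes to 6.1 kcal/mol.

Then the number of stages. By the computed profile, the path has a single stage.

What remains is the product end. I look at the same two distances, at their bond orders, and at the energy of the closed ring. There, at 98% of the stretch of the path in which the bonds change the electronic energy at B3LYP-D3(BJ)/def2-SVP in the gas phase is 65.2 kcal/mol below the complex of the two partners, with C9-C4 at 1.57 Å (bond order 0.96), C3-C7 at 1.61 Å (0.93).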